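`CC(C)/[CH:3]=[S+:8]/[O-:5].CCOC(=O)[C:1]#[CH:2]`

Two new bonds have to be made. C3-C1 forms between the hydrogen-bearing carbon of the sulfur compound and the ester-bearing carbon of the alkyne, and O5-C2 forms between the oxygen of the sulfur compound and the terminal carbon of the alkyne. In the same step, C3-S8 drops to a single bond, and C1-C2 goes from a triple bond to a double bond. No atom leaves, so every atom of the two starting molecules ends up in the one product.

The sulfur compound is `CC(C)/[CH:3]=[S+:8]/[O-:5]`. Its C3 carries one hydrogen and an isopropyl group and is double-bonded to S8. S8 in turn carries O5, and the drawing puts a positive charge on S8 and a negative charge on O5. The other molecule is ethyl propiolate, `CCOC(=O)[C:1]#[CH:2]`. Its triple bond joins C1, which carries the ethyl ester group, to C2, which carries a hydrogen.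

The product is `CCOC(=O)[C:1]1=[CH:2][O:5][S:8][C@H:3]1C(C)C`. It has a ring of five atoms, running C1, C2, O5, S8, C3 and back to C1, and the drawing shows no formal charges on it. The ring holds three carbons, one oxygen and one sulfur, with oxygen and sulfur bonded to each other. The ethyl ester group stays on C1, now a ring carbon double-bonded to C2. C2 keeps its hydrogen and gains the ring oxygen as a neighbour. The isopropyl group stays on C3, which keeps its hydrogen as well, sits between S8 and C1, and is drawn as a stereocentre with four different groups on it. S8 has just two ring neighbours, O5 and C3.

49 reactions that we have computed ourselves make up a card of this reaction's class: each, as drawn, a 1,3-dipolar cycloaddition of a sulfine (a thiocarbonyl oxide) to an alkyne, each with a path that joins its two ends; all of them are computed here along the path that bonds the substituted carbon of the alkyne to the carbon end of the dipole, and vary in the group trans to the oxygen on the thiocarbonyl S-oxide's hydrogen-bearing carbon and in the group on the triple bond. At ωB97M-V/def2-TZVP//B3LYP-D3(BJ)/def2-SVP in the gas phase, all energies are electronic; a barrier counts from the separated molecules. The card's barriers have a median of 16.8 kcal/mol; eight of ten lie between 14.8 kcal/mol and 23.4 kcal/mol. How far such an estimate carries, the members show: left out in turn and given the median of the others, they are missed by 2.6 kcal/mol on the mean; for 53% of them the estimate lies within two kcal/mol. Made without this reaction, the estimate is 16.9 kcal/mol. Its calculated barrier is 15.7 kcal/mol. This barrier lies inside the span in which eight of ten of the card's barriers lie. At 1.2 kcal/mol too high, the estimate's miss is smaller than the card's mean error of 2.6 kcal/mol. At the saddle point, C3-C1 measures 2.29 Å to 2.43 Å in eight of ten of the card's reactions, 2.35 Å by the card's estimate and 2.40 Å in the calculation; O5-C2 measures 1.92 Å to 2.09 Å in eight of ten of the card's reactions, 2.02 Å by the card's estimate and 1.96 Å in the calculation. Judged by how far the bond changes have come, the transition state is early.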